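`FC(F)(F)[C:1]#[N+:8][O-:2].C[C:7]1=[CH:4]CCC1=O>>C[C@@:7]12C(=O)CC[C@@H:4]1[C:1](C(F)(F)F)=[N:8][O:2]2`

`FC(F)(F)[C:1]#[N+:8][O-:2].CO[C:7]1=[CH:4]CCC1=O>>CO[C@:7]12C(=O)CC[C@H:4]1[C:1](C(F)(F)F)=[N:8][O:2]2`

One class holds both reactions shown: taken from left to right as drawn, either one is a 1,3-dipolar cycloaddition of a nitrile oxide to an alkene.

Both reactions share one left-hand partner, a nitrile oxide in which C1 carries the trifluoromethyl group and is triply bonded to N8; N8 bears a positive charge and is bonded to O2, which bears a negative charge. Both also share the frame of the other left-hand molecule: a ring of five carbon atoms that holds a ketone, with a double bond C4-C7 and with C7 bonded to the carbonyl carbon. The methyl member has a methyl group on C7; the methoxy member has a methoxy group there, bonded through its oxygen. The right-hand side of each reaction is a single molecule with two rings that share the C4-C7 bond: the ring of five carbon atoms and a new ring of five atoms, made up of C1, N8, O2, C7 and C4. Two bonds form, C1-C4 and O2-C7. C4-C7 drops to a single bond, and C1-N8, triple on the left-hand side, is a double bond on the right-hand side. The formal charges on N8 and O2 are gone, and no connection between labelled atoms is lost. The group that is changed sits on C7 on each side, directly on an atom whose bonds change: C7 is one end of the C4-C7 bond and of the new O2-C7 bond, and on the right-hand side it holds that group, O2, C4 and the carbonyl carbon.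

Which member has the lower, that is the more negative, reaction energy is said only for differences above 1.0 kcal/mol; for both members the reaction energy is taken between the separate, relaxed molecules of the two sides, right-hand side less left-hand side; the structures of reactants and products were optimised once, at B3LYP-D3(BJ)/def2-SVP, and both levels use them; gas phase and electronic energy are common to the four reaction energies.

Taken at B3LYP-D3(BJ)/def2-SVP, the reaction energy is -43.5 kcal/mol in the methyl member's case and -45.8 kcal/mol in the methoxy member's; the two differ by 2.3 kcal/mol, with the methoxy member the lower.

The methyl member has a reaction energy of -38.0 kcal/mol at B3LYP-D3(BJ)/def2-TZVP, the methoxy member one of -39.7 kcal/mol; the two differ by 1.7 kcal/mol, with the methoxy member the lower.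

On paper, the methoxy member's reaction forwards and the methyl member's backwards add up to an exchange, whose energy is the methoxy member's reaction energy less the methyl member's.

As the level changes, the methyl member's reaction energy shifts by +5.5 kcal/mol, the methoxy member's by +6.1 kcal/mol; that takes the difference from -2.3 kcal/mol to -1.7 kcal/mol: a change of 0.6 kcal/mol.

The count for this class covers 865 pairs built from 961 reactions: signs aside, the median is 4.4 kcal/mol for a reaction energy's shift and 0.5 kcal/mol for a difference's change, and 0.9 kcal/mol bounds the change in eight pairs out of ten; 624 pairs can be ranked at B3LYP-D3(BJ)/def2-SVP, and at B3LYP-D3(BJ)/def2-TZVP the ranking is unchanged in 541, reversed in none and lost, as too close, in 83; this pair was itself counted.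

If the pair is a new one of this class, the difference at B3LYP-D3(BJ)/def2-SVP serves as the estimate at B3LYP-D3(BJ)/def2-TZVP, to within 0.9 kcal/mol eight times out of ten; the lower member stays the lower in 541 of 624 pairs that can be ranked; for a single reaction energy the median shift is 4.4 kcal/mol, two times the difference's 0.5 kcal/mol or more; whether either level is right in itself, these counts do not say.

This pair: a change of 0.6 kcal/mol in the difference, within the 0.9 kcal/mol that covers eight pairs in ten; and the methoxy member keeps the lower reaction energy from B3LYP-D3(BJ)/def2-SVP to B3LYP-D3(BJ)/def2-TZVP.

How often such an estimate holds was counted on some computed cases of the class; for further cases it may hold less often.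

The reaction energies are better taken from ωB97M-V/def2-TZVP, which on the same geometries gives -50.5 kcal/mol for the methyl member and -52.7 kcal/mol for the methoxy member.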